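How far does the barrier of this step shift between two kinds of calculation, and what do I allow for on a next step of the same class?

Let us begin with the reactant, `CC(C)CC[C@:2]1([Cl:4])[N:1]=[N:9]1`, and see what sits on its carbon C2. C2 carries four bonds and no hydrogen: one to the chlorine Cl4, one to a methylene group of the alkyl chain, and one each to the nitrogens N1 and N9. The chain holds five carbons: two methylene groups in a row, then a carbon bearing two methyl groups and one hydrogen. Both methylene groups stand between C2 and that branching carbon. The chain has no heteroatom and no multiple bond. The two nitrogens bear no other groups, and a double bond joins them. The ring of the reactant has three members: one carbon and two nitrogens. Neither the reactant nor the products show a formal charge as drawn.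

The whole reaction as drawn is `CC(C)CC[C@:2]1([Cl:4])[N:1]=[N:9]1>>CC(C)CC[C:2][Cl:4].[N:1]#[N:9]`.

The step drawn here, read from left to right, is a loss of dinitrogen from a diazirine to a carbene.

Two bonds break, C2-N1 and C2-N9, and the ring opens at both of its carbon-nitrogen sides. N1 and N9 stay bonded to each other and part from the carbon as the molecule `[N:1]#[N:9]`, and N1-N9 rises to a triple bond. C2-Cl4 is drawn as a single bond on both sides of the arrow. The bonds of the chain stand unchanged on both sides as well. One molecule gives two, and C2 now bears just two groups, the chlorine and the chain, in `CC(C)CC[C]Cl`.

Geometries from B3LYP-D3(BJ)/def2-SVP; on them electronic energies in the gas phase, barriers from the reactant at its lowest located minimum. The barrier of this step: 35.8 kcal/mol at B3LYP-D3(BJ)/def2-SVP; 35.6 kcal/mol at ωB97M-V/def2-TZVP; the move, -0.2 kcal/mol. For that change the class's median is +1.5 kcal/mol over 53 steps computed alike; eight of ten lie between -0.2 kcal/mol and +2.6 kcal/mol; this step lies at the lower edge of that span. A next step of this class computed alike: its barrier at B3LYP-D3(BJ)/def2-SVP plus the class's median, give or take 1.7 kcal/mol, is what to expect at ωB97M-V/def2-TZVP: it held in eight of ten or more of these steps. For this step the sum is 37.3 kcal/mol and the barrier at ωB97M-V/def2-TZVP 35.6 kcal/mol: 1.7 kcal/mol apart, within the allowance; taken as it is, the barrier at B3LYP-D3(BJ)/def2-SVP misses that at ωB97M-V/def2-TZVP by 0.2 kcal/mol; this step is itself among the 53 steps counted.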